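Student: How high is the barrier for splitting this ring in two, and how far does that number differ from one level of theory to another?

Tutor: Start with what is drawn: `O=C[CH:1]1[CH2:7][CH2:8][CH2:3]1>>[CH2:8]=[CH2:7].O=C[CH:1]=[CH2:3]`. C1 carries the formyl group, and its ring neighbours are C7 and C3. C8 is bonded to C7 and C3, and these three carbons are plain methylene groups with no substituent. The four carbons make up a four-membered ring as drawn. Two bonds break, C1-C7 and C8-C3. C7-C8 rises to a double bond and C1-C3 rises to a double bond, and the formyl group stays on C1.

At the saddle point the reacting atoms form a ring of four atoms. That saddle point and the minima on both sides were optimised at B3LYP-D3(BJ)/def2-SVP, and every other level here is a single point on those geometries. What does it cost to reach the saddle point, what is the reaction energy, and how far do those numbers differ from level to level?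

Barriers are counted from the minimum at the reactant end of the path; unless something else is named they are given in electronic energy, in the gas phase, at B3LYP-D3(BJ)/def2-SVP. On that footing the calculation gives a barrier in electronic energy above the minimum at the reactant end of the path at B3LYP-D3(BJ)/def2-SVP in the gas phase that comes to 75.6 kcal/mol. The same path carries a 21.2 kcal/mol reaction energy in electronic energy between the minima at the two ends of the path at B3LYP-D3(BJ)/def2-SVP in the gas phase.

Next comes a single point on those geometries. There the step has a barrier in electronic energy above the minimum at the reactant end of the path at B3LYP/def2-SVP//B3LYP-D3(BJ)/def2-SVP in the gas phase that comes to 76.0 kcal/mol. Its two ends are separated by an 18.9 kcal/mol reaction energy in electronic energy between the minima at the two ends of the path at B3LYP/def2-SVP//B3LYP-D3(BJ)/def2-SVP in the gas phase. In electronic energy in the gas phase, the change from B3LYP-D3(BJ)/def2-SVP to B3LYP/def2-SVP//B3LYP-D3(BJ)/def2-SVP moves the barrier, counted from the minimum at the reactant end of the path, by 0.4 kcal/mol, which counts as about the same.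

A further single point on those geometries remains. What does the saddle point cost there? On those geometries the step has a barrier in electronic energy above the minimum at the reactant end of the path at M06-2X/def2-TZVP//B3LYP-D3(BJ)/def2-SVP in the gas phase that comes to 73.3 kcal/mol. For the two ends of the path, the same geometries give a 22.6 kcal/mol reaction energy in electronic energy between the minima at the two ends of the path at M06-2X/def2-TZVP//B3LYP-D3(BJ)/def2-SVP in the gas phase. In electronic energy in the gas phase, the change from B3LYP-D3(BJ)/def2-SVP to M06-2X/def2-TZVP//B3LYP-D3(BJ)/def2-SVP lowers the barrier, counted from the minimum at the reactant end of the path, by 2.3 kcal/mol.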